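`CC(C)(C)[C@@H:3]1[CH2:8][O:7][C:4]1=O`

A tert-butyl group and one hydrogen sit on C3 in the reaction `CC(C)(C)[C@@H:3]1[CH2:8][O:7][C:4]1=O>>CC(C)(C)[CH:3]=[C:4]=O.[CH2:8]=[O:7]`; next to C3 stand the methylene carbon C8 and the carbonyl carbon C4. The step drawn here, read from left to right, is a [2+2] cycloreversion of a beta-lactone to a ketene and a carbonyl compound. The reactant `CC(C)(C)[C@@H:3]1[CH2:8][O:7][C:4]1=O` is a four-membered ring of three carbons and one oxygen, with the ring sequence C3, C8, O7, C4. C4 bears an exocyclic carbonyl oxygen and is bonded to O7, so the ring holds a cyclic ester group. C8 carries two hydrogens and no other substituent. C3 is the only stereocentre as drawn; its four different neighbours are the tert-butyl carbon, hydrogen, C8 and C4. The tert-butyl group has a quaternary carbon bearing three methyl groups. O7 bears no substituent beyond its two ring bonds, and no atom in the reactant carries a formal charge. Two ring bonds break in this step: C3-C8 and O7-C4. These two bonds share no atom, and the other two ring bonds remain between the same atoms. The molecule separates into two fragments, one holding C3 and C4, the other holding C8 and O7. In `CC(C)(C)[CH:3]=[C:4]=O`, C3-C4 rises to a double bond, so C4 bears two double bonds, one to C3 and one to its oxygen, while C3 keeps the tert-butyl group and its hydrogen and is no longer a stereocentre. In `[CH2:8]=[O:7]`, C8-O7 rises to a double bond, and C8 keeps its two hydrogens. The geometries come from B3LYP-D3(BJ)/def2-SVP; the barriers, electronic energies in the gas phase, count from the reactant at its lowest located minimum. From B3LYP-D3(BJ)/def2-SVP to ωB97M-V/def2-TZVP this step's barrier goes from 57.4 kcal/mol to 61.2 kcal/mol: by +3.8 kcal/mol. Of its class 161 steps are computed alike: for them that move has a median of +5.4 kcal/mol, and eight of ten lie between +3.5 kcal/mol and +7.9 kcal/mol: this step lies inside that span. A next step of this class computed alike: its barrier at B3LYP-D3(BJ)/def2-SVP plus the class's median, give or take 2.5 kcal/mol, is what to expect at ωB97M-V/def2-TZVP: it held in eight of ten or more of these steps. Tried on this step: 62.8 kcal/mol expected, 61.2 kcal/mol found at ωB97M-V/def2-TZVP: off by 1.6 kcal/mol, inside the allowance.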